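`[CoH:3]<-1(<-[C-]#[O+])(<-[P:4](c2ccccc2)(C)C)(<-[C-]#[O+])<-[CH2:2]=[CH:5]1CC(C)(CN[C@H]1[C@@H]([C@H]([C@]2(CCC=CCO2)[C@H](C1)N)O)O)C`

Our organic partner is a terminal alkene, C2-C5, held side-on on Co3. Down its chain we pass a carbon with two methyl groups and reach a secondary amine on a carbocycle with two hydroxyl groups and a primary amine. That carbocycle is spiro-joined to an oxygen ring with an alkene of its own, which stays off the metal. Here is the step: `[CoH:3]<-1(<-[C-]#[O+])(<-[P:4](c2ccccc2)(C)C)(<-[C-]#[O+])<-[CH2:2]=[CH:5]1CC(C)(CN[C@H]1[C@@H]([C@H]([C@]2(CCC=CCO2)[C@H](C1)N)O)O)C>>[Co:3]([CH2:2][CH2:5]CC(C)(C)CN[C@H]1[C@@H]([C@@H](O)[C@@]2([C@@H](N)C1)CCC=CCO2)O)(<-[C-]#[O+])(<-[C-]#[O+])<-[P:4](C)(C)c1ccccc1`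

The step is a hydride shift from cobalt to the inner carbon of a bound alkene. Arrows mark atoms through which ligands lend electrons to the metal, and arrows from neighbouring carbons stand for one side-on hold. Now we read the metal and list what it holds. In the starting complex Co3 bears dimethylphenylphosphine and two carbon monoxide ligands. H3 sits on Co3 as well, and that is the atom we watch. C5-H3 forms, and Co3-H3 and Co3-C5 pass into an agostic contact. The drawing closes on an alkyl chain bonded to Co3 through C2. The drawing leaves it out, but at the end H3 and C5 are still held by Co3, an agostic contact.

How does the alkene lie against H3 at the start? Where does P4 stand on Co3? How far does H3 travel by the saddle point, and what does the trip cost?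

The neural network potential OrbMol v2 supplied the energies and geometries; OrbMol v2 imitates ωB97M-V/def2-TZVPD, and a small network taught at this level on similar steps corrected energies and geometries alike. The complex was taken as a singlet throughout. At the start the alkene is already lined up with the bond from Co3 to H3. At the start P4 stands beside H3 on Co3, and at the end it still stands beside H3. Forms with the ligands rearranged were not computed.

We take the contacts on the metal first. Co3-H3 is 1.47 Å at the start, 1.49 Å at the saddle and 1.72 Å at the end. At the start Co3-C5 is 2.26 Å, at the saddle point 2.15 Å, at the end 2.22 Å. Then we turn to the new bond. C5-H3 is 1.64 Å at the saddle and 1.17 Å at the end. The angle Co3-H3-C5 is 87° at the saddle point. We finish the shape with the remaining partners of the shift. At the transition state C5-C2 measures 1.40 Å; it is 1.36 Å at the start and 1.50 Å at the end. At the saddle point Co3-C2 is 2.07 Å, at the end 1.96 Å. Co3-P4 goes from 2.17 Å through 2.19 Å at the saddle to 2.23 Å.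

Gas-phase electronic energy is meant, measured from the starting form. The forward climb takes an activation barrier of 2.3 kcal/mol. The path started from one starting conformer. The step ends 4.6 kcal/mol below its start. In one direction, forward or back, the barrier is near the method's error. Zero-point energy is not part of the electronic energies, while a hydrogen moves in this step. No other reactive group of the molecule was tested. The calculation did not choose which carbon ends on cobalt; the drawing set it.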